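In `CC(=O)OC[N+:3]([CH-:5][CH:8]=[CH2:9])=[CH2:7]>>CC(=O)OC[N:3]1[CH:5]=[CH:8][CH2:9][CH2:7]1`, both reacting atoms, C7 and C9, are methylene ends, each with two hydrogens and no other substituent. C7 is doubly bonded to N3, which also carries an acetoxymethyl group, and C9 is doubly bonded to C8.

As drawn, from left to right, this step is a 1,5-electrocyclisation of a C-vinyl azomethine ylide.

What is the molecule on the left? It is an open chain of five heavy atoms, running from C7 through N3, C5 and C8 to C9, with the acetoxymethyl group as a branch at N3. N3 bears the formal positive charge. C5, which has one hydrogen, bears the formal negative charge and links N3 to the vinyl group.

What is the molecule on the right? It is a neutral compound with no formal charges, built on a five-membered ring of one nitrogen and four carbons. The ring holds one carbon-carbon double bond, and the ring nitrogen carries the acetoxymethyl group.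

Which bonds differ between the two sides? C7-C9 is new on the product side and closes the ring. No bond breaks. N3-C7 drops to a single bond, C8-C9 drops to a single bond, and C5-C8 rises to a double bond.

All energies are electronic energies in the gas phase; by reaction energy is meant the difference between the reactant and the product, each at its lowest located minimum; both levels are run on one set of geometries, from B3LYP-D3(BJ)/def2-SVP. The reaction energy of this step is -46.1 kcal/mol at M06-2X/def2-TZVP, -49.6 kcal/mol at ωB97M-V/def2-TZVP; the shift is -3.5 kcal/mol. For this class (124 counted steps), the median shift is -3.5 kcal/mol and eight of ten fall between -4.4 kcal/mol and -2.1 kcal/mol; this step, one of those counted, lies inside that span. For a further step in this class, the estimate of the reaction energy at ωB97M-V/def2-TZVP is the value at M06-2X/def2-TZVP less 3.5 kcal/mol, allowing 1.4 kcal/mol, as far as that span reaches from the median; the margin tells how well the one level can stand in for the other in this class, not how accurate either is. On this step -46.1 kcal/mol less 3.5 kcal/mol gives -49.6 kcal/mol, which is the value computed at ωB97M-V/def2-TZVP to the tenth.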